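Start with what is drawn. The reactant `[H]/[N:2]=C(/C(=O)[NH2:3])C(N)C(N)=O` carries an imine nitrogen, N2, on a carbon that is directly bonded to the carbonyl carbon of a primary amide. The amide nitrogen is N3, and one of its hydrogens is H3. On the other side of the imine carbon sits a carbon that bears an amino group and a second primary amide, and this part appears again in the product with the same connections. The product `[H]/[N:3]=C(\[O-])C([C@@H](N)C(N)=O)=[NH2+:2]` has the former H3 on N2, which now has a formal positive charge, and the oxygen of the reacting amide has a formal negative charge. Only two bonds break or form. N3-H3 breaks, and N2-H3 forms. Counting H3, N3, the carbonyl carbon, the imine carbon and N2, the reacting atoms close a ring of five atoms at the transition state.

What would one expect from the drawings alone? The forecaster reasoned that a product with separated charges should sit high in energy when nothing surrounds it to steady those charges. It reasoned that the barrier would be made up of this energy cost plus the price of swinging H3 across a small ring. The forecaster thought that the transition state should therefore look like the product, with H3 away from N3 and close to N2. The forecaster concluded that N3-H3 would give way before N2-H3 is made. It also expected a single transition state with no intermediate, and it expected the hydrogen shift and the electronic changes to run as one continuous event.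

Now walk along the path, with two conventions set down beforehand. On the energies, what follows is electronic energy at B3LYP-D3(BJ)/def2-SVP in the gas phase wherever nothing else is named, with each barrier counted from the minimum at the reactant end of the path. On the bonds, bond orders are Wiberg bond orders in the IAO basis.

The place to look near the reactant end is the gap between H3 and N2, alongside the amide N-H bond that still carries the hydrogen: 22% into the stretch of the path in which the bonds change, the electronic energy at B3LYP-D3(BJ)/def2-SVP in the gas phase stands at 5.4 kcal/mol above the minimum at the reactant end of the path; N2-H3 is 1.75 Å long (bond order 0.10), N3-H3 is 1.03 Å long (0.79).

Next, look at the same two distances close to the product end, and at the energy that goes with them: 96% into that stretch the energy stands at 23.9 kcal/mol; N2-H3 is 1.08 Å long (bond order 0.72), N3-H3 is 1.75 Å long (0.16).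

How high is the top between these two points? For the hydrogen shift the calculation gives a 24.5 kcal/mol barrier in electronic energy above the minimum at the reactant end of the path at B3LYP-D3(BJ)/def2-SVP in the gas phase. Single-point energies on the same geometries give a 27.3 kcal/mol barrier in electronic energy above the minimum at the reactant end of the path at ωB97M-V/def2-TZVP//B3LYP-D3(BJ)/def2-SVP in the gas phase. On the height, the blind forecast of 27.0 kcal/mol for the barrier in electronic energy above the minimum at the reactant end of the path at B3LYP-D3(BJ)/def2-SVP in the gas phase came out 2.5 kcal/mol too high.

Where does the top lie along the path? According to the calculation, the transition state lies at 73% of the stretch of the path in which the bonds change. On its position, the blind forecast that the transition state would be late holds: judged by how far the bond changes have come, the transition state is late.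

How does the path divide up? On its shape, the forecast that the path would run in one stage holds: along the path the bonds change in one stage.

That leaves the two bonds to H3 set against each other. The calculation finds that N2-H3 reaches half of its change at 58% of the stretch of the path in which the bonds change, and that N3-H3 reaches half of its change at 58% of that stretch. On the sequence, the blind forecast that N3-H3 would change before N2-H3 along the path stays open: the calculation does not settle it.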